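`CC(C)(C)[C:2](/[CH:4]=[N:7]/C)=[N+:1]=[N-:8]`

You have a tert-butyl group on C2 and a methyl group on N7 in this reaction: `CC(C)(C)[C:2](/[CH:4]=[N:7]/C)=[N+:1]=[N-:8]>>CC(C)(C)[c:2]1[cH:4][n:7](C)[n:8][n:1]1`. As drawn, from left to right, this step is a ring closure of an alpha-diazoimine to a 1,2,3-triazole. What else does the reactant hold at these atoms? C2 carries the diazo unit, with N1 bound directly to C2 and N8 as the end atom of the unit; N1 bears the formal positive charge and N8 the formal negative one. C2 also carries C4, a carbon with one hydrogen, and C4 is double-bonded to N7, the imine nitrogen. Which atoms have to meet? N7 and N8 are the two ends of an open chain of five atoms, and N7-N8 forms as the one new bond, closing a five-membered ring. What becomes of the bonds in between? N7-C4 drops to a single bond, C4-C2 rises to a double bond, and C2-N1 drops to a single bond. The formal charges of the diazo unit are gone from the product as drawn. N7 there has three bonds, to the methyl carbon, to C4 and to N8. Every barrier is taken from the reactant at its lowest located minimum; the barriers told here are electronic energies, all at B3LYP-D3(BJ)/def2-SVP; a solvent model enters by single points alone, on the geometries optimised in the gas phase. From a conductor-like polarizable continuum model of acetonitrile to the SMD (solvation model based on density) continuum model of acetonitrile this step's barrier goes from 9.2 kcal/mol to 8.8 kcal/mol: the change of model shifts the barrier by -0.4 kcal/mol. Across the 92 steps counted in this class, the same change of model shifts the barrier by -0.6 kcal/mol in the median, and by -0.7 kcal/mol to -0.4 kcal/mol in eight of ten; this step is one of the counted; it lies at the upper edge of that span. With a further step of the class in view, the barrier in the SMD model of acetonitrile is estimated as the one in the conductor-like model of acetonitrile less 0.6 kcal/mol; the margin on that is 0.2 kcal/mol, the span's greatest distance from the median; what the margin covers is the shift's spread among the counted steps, not a model's error. With this step's own numbers the rule reads 9.2 kcal/mol less 0.6 kcal/mol, or 8.6 kcal/mol; the calculation in the SMD model of acetonitrile gives 8.8 kcal/mol, a distance of 0.2 kcal/mol, inside the margin; had nothing been taken off, 0.4 kcal/mol would lie between the two.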